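Take the reactant end of the path, with the structures as drawn. The reaction to read is `Brc1ccc([NH2+:4][BH3-:5])cc1.FC[CH:6]=[O:2]>>Brc1ccc([NH:4][BH2:5])cc1.FC[CH2:6][OH:2]`. On the left stands `[BH3-:5][NH2+:4]c1ccc(Br)cc1`, a benzene ring with the bromine para to N4. N4 carries a formal plus charge, two hydrogens, one of them H4, and the bond to B5. B5 carries a formal minus charge and three hydrogens, one of them H5. The partner is `[O:2]=[CH:6]CF`, an aldehyde: C6 is double-bonded to O2, holds one hydrogen of its own, and is joined to the carbon bearing the fluorine.

On the right, `[BH2:5][NH:4]c1ccc(Br)cc1` carries no formal charge; N4 keeps one hydrogen and B5 keeps two. Then comes `[OH:2][CH2:6]CF`, the alcohol, with the former H5 on C6 and the former H4 on O2. Two bonds form, H4-O2 and H5-C6. Two bonds break, H4-N4 and B5-H5. C6-O2 drops to a single bond. The bromine and the fluorine are drawn alike on both sides. The step drawn here, read from left to right, is a transfer of two hydrogens from an amine borane to a carbonyl group.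

The pair to watch is H4, which moves from N4 to O2, and H5, which moves from B5 to C6. Here the level is B3LYP-D3(BJ)/def2-SVP in the gas phase, energies are told in electronic energy and a barrier is measured from the complex of the two partners, save where something else is named. Charges are IAO charges and bond orders are Wiberg bond orders in the IAO basis. Look at the four bonds around H4 and H5: H4-O2, H5-C6, H4-N4 and B5-H5. In the calculation, at 2% of the stretch of the path in which the bonds change, the electronic energy at B3LYP-D3(BJ)/def2-SVP in the gas phase is 3.8 kcal/mol above the complex of the two partners, with H4-O2 at 1.76 Å (bond order 0.08), H5-C6 at 2.04 Å (0.07), H4-N4 at 1.03 Å (0.81), B5-H5 at 1.23 Å (0.89).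

Where does the transition state lie on this path? 37% of the stretch of the path in which the bonds change lies before the transition state. And how far have the bond changes come at that point? Judged by how far the bond changes have come at the transition state, 34% on average (under 40% early, over 60% late), the transition state is early; the per cent of the stretch says where it lies on the way, which is another measure. How high is the top of the climb? The computed climb is a barrier of 7.3 kcal/mol at B3LYP-D3(BJ)/def2-SVP in the gas phase, in electronic energy, above the complex of the two partners. Right beside it stands a barrier of 12.0 kcal/mol at ωB97M-V/def2-TZVP//B3LYP-D3(BJ)/def2-SVP in the gas phase, in electronic energy, above the complex of the two partners. The path runs in one stage.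

Now O2 and C6, the atoms that take up H4 and H5. How do H4-O2 and H5-C6 stand toward the close of the stretch? The calculation finds that at 97% of the stretch of the path in which the bonds change, the electronic energy at B3LYP-D3(BJ)/def2-SVP in the gas phase is 15.8 kcal/mol below the complex of the two partners, with H4-O2 at 0.97 Å (bond order 0.80), H5-C6 at 1.11 Å (0.91), H4-N4 at 1.94 Å (0.07), B5-H5 at 2.14 Å (0.04). The point at 97% of that stretch is not the path's end: its energy stands 6.2 kcal/mol above the minimum at the product end of the path. Over the step, the calculation gives a reaction energy of -22.0 kcal/mol at B3LYP-D3(BJ)/def2-SVP in the gas phase, in electronic energy, between the minima at the two ends of the path.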